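`C1CC1[CH2:9][CH2:2][O:5][CH:4]=[O:6]`

The ring of six reacting atoms runs through H9, O6, C4, O5, C2 and C9, and the step as drawn is `C1CC1[CH2:9][CH2:2][O:5][CH:4]=[O:6]>>[OH:6][CH:4]=[O:5].C1CC1[CH:9]=[CH2:2]`.

As drawn, from left to right, this step is an ester pyrolysis (syn elimination of an acid from a carboxylic or carbonic ester).

What stands on each side? The left side holds one molecule, a formate ester, `[O:6]=[CH:4][O:5][CH2:2][CH2:9]C1CC1`, whose oxygen O5 links the formyl carbon C4 to a cyclopropylethyl chain. The right side holds two molecules, formic acid, `O=CO`, and vinylcyclopropane, `C=CC1CC1`.

Which bonds are new on the product side, and which are gone? H9-O6 forms. H9-C9 breaks, and C2-O5 breaks. C9-C2 rises to a double bond, the vinyl group of the hydrocarbon. O5-C4 rises to a double bond, and C4-O6 drops to a single bond: O6 is the hydroxyl oxygen of formic acid, and O5 is its carbonyl oxygen.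

What sits at the reacting atoms besides? The cyclopropyl group, a ring of three carbons, sits on C9. C2 is a methylene carbon in the ester, and C4 carries one hydrogen.

The two reaction energies told here are taken between the separate, relaxed molecules of the two sides, as the product side's energy less the reactant side's; a single level serves throughout, B3LYP-D3(BJ)/def2-SVP in the gas phase, for geometries and harmonic frequencies too; the class is one in which one molecule becomes two.

In electronic energy the reaction energy is 19.4 kcal/mol, with zero-point energy 15.9 kcal/mol: this step's correction comes to -3.5 kcal/mol.

Zero-point energy is what vibrations hold even at absolute zero; where one molecule splits, some of its vibrations turn into translation and rotation of the two parts, which takes from the product side's zero-point energy.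

Over 8,144 computed steps of every class in which one molecule becomes two (up to 24 non-hydrogen atoms), the corrections centre on a median of -3.8 kcal/mol, with four in five between -5.0 kcal/mol and -2.4 kcal/mol; for a step whose class is not counted, that gives: electronic reaction energy less 3.8 kcal/mol, margin 1.4 kcal/mol.

Within the class, over 226 counted steps, the correction has its median at -3.0 kcal/mol; -3.5 kcal/mol to -2.4 kcal/mol holds four of five; this step's own correction lies at the lower end of that range.

With the class known, take 3.0 kcal/mol off a further step's electronic reaction energy to get the one with zero-point energy, with a margin of 0.6 kcal/mol (how far that range reaches from its median); it is the correction's spread that the margin measures: how accurate the reaction energy is at this level is another matter.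

Here the rule by the count of molecules yields 15.6 kcal/mol and the calculation 15.9 kcal/mol: a gap of 0.3 kcal/mol, inside that rule's margin of 1.4 kcal/mol.

The class's rule yields 19.4 kcal/mol less 3.0 kcal/mol, that is 16.4 kcal/mol, and leaves 0.5 kcal/mol to the computed 15.9 kcal/mol: inside the class's margin of 0.6 kcal/mol; on this step the rule by the count of molecules is the closer of the two.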